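How high is the barrier of the step `c1cc(/[CH:4]=[CH:8]/[CH2:1][S:7][C:6]#[N:9])ccn1>>c1cc([C@@H:4]([N:9]=[C:6]=[S:7])[CH:8]=[CH2:1])ccn1` at each of six levels of theory, and how far do the numbers differ from level to level?

The bond N9-C4 has to form and the bond S7-C1 has to break. In the reactant the six atoms C4, C8, C1, S7, C6 and N9 make up one open chain, with the pyridine ring on C4 and the cyano group on S7. Along that chain the drawn bonds change as well. C8-C4 drops to a single bond, and C1-C8 rises to a double bond. N9-C6 drops from a triple to a double bond, and C6-S7 rises to a double bond. At the saddle point the reacting atoms form a ring of six atoms. As drawn, from left to right, this step is a [3,3]-sigmatropic rearrangement of an allylic cyanate or thiocyanate to an isocyanate or isothiocyanate.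

The saddle point and the minima on both sides were optimised at B3LYP-D3(BJ)/def2-SVP, and every other level named here is a single point on those geometries. What barrier belongs to the geometry's own level? What does each of the other levels give on the same structures? What reaction energy goes with each level, and by how much does each barrier differ from the first one?

Barriers are counted from the reactant at its lowest located minimum; unless something else is named they are given in electronic energy, in the gas phase, at B3LYP-D3(BJ)/def2-SVP. The calculation gives the step a barrier of 18.8 kcal/mol at B3LYP-D3(BJ)/def2-SVP in the gas phase, in electronic energy, above the reactant at its lowest located minimum. A change of functional on the same basis set brings a barrier of 22.4 kcal/mol at PBE0-D3(BJ)/def2-SVP//B3LYP-D3(BJ)/def2-SVP in the gas phase, in electronic energy, above the reactant at its lowest located minimum. A second basis set for this functional brings a barrier of 23.5 kcal/mol at PBE0-D3(BJ)/def2-TZVP//B3LYP-D3(BJ)/def2-SVP in the gas phase, in electronic energy, above the reactant at its lowest located minimum. The next functional enters with two basis sets, and one of them gives a barrier of 26.1 kcal/mol at M06-2X/6-31G(d)//B3LYP-D3(BJ)/def2-SVP in the gas phase, in electronic energy, above the reactant at its lowest located minimum. Its other basis set gives a barrier of 25.9 kcal/mol at M06-2X/6-311+G(d,p)//B3LYP-D3(BJ)/def2-SVP in the gas phase, in electronic energy, above the reactant at its lowest located minimum. The series closes with a barrier of 27.3 kcal/mol at ωB97M-V/def2-TZVP//B3LYP-D3(BJ)/def2-SVP in the gas phase, in electronic energy, above the reactant at its lowest located minimum.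

Now the reaction energies, in the same order of levels. The step as drawn has a reaction energy of -6.5 kcal/mol at B3LYP-D3(BJ)/def2-SVP in the gas phase, in electronic energy, between the reactant and the product, each at its lowest located minimum. The second functional on the same basis set gives a reaction energy of -7.5 kcal/mol at PBE0-D3(BJ)/def2-SVP//B3LYP-D3(BJ)/def2-SVP in the gas phase, in electronic energy, between the reactant and the product, each at its lowest located minimum. With its second basis set the figure is a reaction energy of -2.8 kcal/mol at PBE0-D3(BJ)/def2-TZVP//B3LYP-D3(BJ)/def2-SVP in the gas phase, in electronic energy, between the reactant and the product, each at its lowest located minimum. The next pair of levels opens with a reaction energy of -2.6 kcal/mol at M06-2X/6-31G(d)//B3LYP-D3(BJ)/def2-SVP in the gas phase, in electronic energy, between the reactant and the product, each at its lowest located minimum. Its partner gives a reaction energy of -2.3 kcal/mol at M06-2X/6-311+G(d,p)//B3LYP-D3(BJ)/def2-SVP in the gas phase, in electronic energy, between the reactant and the product, each at its lowest located minimum. The series closes with a reaction energy of -0.6 kcal/mol at ωB97M-V/def2-TZVP//B3LYP-D3(BJ)/def2-SVP in the gas phase, in electronic energy, between the reactant and the product, each at its lowest located minimum.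

That leaves each barrier set against the geometry's own level, again in the same order. For the second functional on the original basis set, in electronic energy in the gas phase, the change from B3LYP-D3(BJ)/def2-SVP to PBE0-D3(BJ)/def2-SVP//B3LYP-D3(BJ)/def2-SVP raises the barrier, counted from the reactant at its lowest located minimum, by 3.6 kcal/mol. With its second basis set, in electronic energy in the gas phase, the change from B3LYP-D3(BJ)/def2-SVP to PBE0-D3(BJ)/def2-TZVP//B3LYP-D3(BJ)/def2-SVP raises the barrier, counted from the reactant at its lowest located minimum, by 4.7 kcal/mol. For the next functional, in electronic energy in the gas phase, the change from B3LYP-D3(BJ)/def2-SVP to M06-2X/6-31G(d)//B3LYP-D3(BJ)/def2-SVP raises the barrier, counted from the reactant at its lowest located minimum, by 7.3 kcal/mol. With that functional's other basis set, in electronic energy in the gas phase, the change from B3LYP-D3(BJ)/def2-SVP to M06-2X/6-311+G(d,p)//B3LYP-D3(BJ)/def2-SVP raises the barrier, counted from the reactant at its lowest located minimum, by 7.1 kcal/mol. For the closing level of the series, in electronic energy in the gas phase, the change from B3LYP-D3(BJ)/def2-SVP to ωB97M-V/def2-TZVP//B3LYP-D3(BJ)/def2-SVP raises the barrier, counted from the reactant at its lowest located minimum, by 8.5 kcal/mol.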